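`C1CC1[N+:1](=[CH2:8])[O-:2].C/[CH:3]=[N:7]/C`

The ring of five atoms in which the bonds change runs through C8, N1, O2, N7 and C3 in the reaction `C1CC1[N+:1](=[CH2:8])[O-:2].C/[CH:3]=[N:7]/C>>C[C@H:3]1[CH2:8][N:1](C2CC2)[O:2][N:7]1C`. Two bonds form, C8-C3 and O2-N7. In the same step C8-N1 drops to a single bond, and C3-N7 drops to a single bond. C8 carries two hydrogens, and C3 carries one hydrogen and a methyl group. N1 bears a three-membered carbon ring, and N7 bears a methyl group. As drawn, N1 holds the formal positive charge and O2 the formal negative charge. As drawn, from left to right, this step is a 1,3-dipolar cycloaddition of a nitrone to an imine. This way round is computed here as a rival to the other one; whether partners of these two kinds take it in an experiment is not said here. The path runs through the exo transition state. How high does that saddle point stand above the two molecules, and what number does it take as the kind of energy or the level of theory is changed?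

Barriers are counted from the separated molecules; unless something else is named they are given in electronic energy, in the gas phase, at ωB97M-V/def2-TZVP//B3LYP-D3(BJ)/def2-SVP. The calculation finds a 30.3 kcal/mol barrier in electronic energy above the separated molecules at ωB97M-V/def2-TZVP//B3LYP-D3(BJ)/def2-SVP in the gas phase. Zero-point energy comes in next, with a 31.9 kcal/mol barrier in electronic energy with zero-point energy above the separated molecules at ωB97M-V/def2-TZVP//B3LYP-D3(BJ)/def2-SVP in the gas phase. Enthalpy brings a 31.1 kcal/mol barrier in enthalpy above the separated molecules at ωB97M-V/def2-TZVP//B3LYP-D3(BJ)/def2-SVP in the gas phase. Free energy, with all vibrations treated as harmonic, brings a 44.7 kcal/mol barrier in free energy (harmonic, 1 atm) above the separated molecules at ωB97M-V/def2-TZVP//B3LYP-D3(BJ)/def2-SVP in the gas phase. The treatment of low modes after Grimme places each vibration's entropy between that of a harmonic oscillator and that of a free rotor, the softer the vibration, the closer to the rotor, while zero-point energy and enthalpy stay harmonic. With that treatment the saddle point stands at a 45.1 kcal/mol barrier in free energy (low modes after Grimme, 1 atm) above the separated molecules at ωB97M-V/def2-TZVP//B3LYP-D3(BJ)/def2-SVP in the gas phase. The standard state comes next: the harmonic treatment yields a 42.8 kcal/mol barrier in free energy (harmonic, 1 M) above the separated molecules at ωB97M-V/def2-TZVP//B3LYP-D3(BJ)/def2-SVP in the gas phase, and the treatment after Grimme yields a 43.2 kcal/mol barrier in free energy (low modes after Grimme, 1 M) above the separated molecules at ωB97M-V/def2-TZVP//B3LYP-D3(BJ)/def2-SVP in the gas phase.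

The geometries now stay fixed while the electronic method is exchanged. Set side by side, the barrier in electronic energy above the separated molecules in the gas phase, always with the saddle point and the minima on both sides as optimised at B3LYP-D3(BJ)/def2-SVP, comes to 24.5 kcal/mol at B3LYP-D3(BJ)/def2-SVP, 30.8 kcal/mol at B3LYP/6-31G(d), 29.0 kcal/mol at B3LYP-D3(BJ)/def2-TZVP, 28.3 kcal/mol at ωB97X-D/6-311+G(d,p) and 30.3 kcal/mol at ωB97M-V/def2-TZVP. Each of these values can be read against the level of the geometry. For the first comparison, going from B3LYP-D3(BJ)/def2-SVP to B3LYP/6-31G(d)//B3LYP-D3(BJ)/def2-SVP, in electronic energy in the gas phase, raises the barrier, counted from the separated molecules, by 6.3 kcal/mol. For the second, going from B3LYP-D3(BJ)/def2-SVP to B3LYP-D3(BJ)/def2-TZVP//B3LYP-D3(BJ)/def2-SVP, in electronic energy in the gas phase, raises the barrier, counted from the separated molecules, by 4.5 kcal/mol. For the third, going from B3LYP-D3(BJ)/def2-SVP to ωB97X-D/6-311+G(d,p)//B3LYP-D3(BJ)/def2-SVP, in electronic energy in the gas phase, raises the barrier, counted from the separated molecules, by 3.8 kcal/mol.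

The calculation reports a reaction energy in electronic energy between the minima at the two ends of the path at B3LYP-D3(BJ)/def2-SVP in the gas phase that comes to 12.1 kcal/mol. The step ends with a reaction energy in electronic energy between the minima at the two ends of the path at ωB97M-V/def2-TZVP//B3LYP-D3(BJ)/def2-SVP in the gas phase that comes to 6.5 kcal/mol.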